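In `CO[C:8]1=[CH:1][C@H:6](OC(F)(F)F)[C:9]1=O>>CO[C:8](/[CH:1]=[CH:6]/OC(F)(F)F)=[C:9]=O`, the bond that has to be broken is C9-C6, and the double bonds that have to be made are C9-C8 and C1-C6. As drawn, from left to right, this step is an electrocyclic ring opening of a cyclobutenone to a vinylketene. The reactant is a four-membered carbocycle with one ring double bond and one ring ketone. C9 is the ketone carbon, bonded to C8 and C6 and carrying the carbonyl oxygen. C8 carries a methoxy group and is double-bonded to C1, which bears one hydrogen. C6 is the stereocentre of the ring, drawn with one defined configuration, and it bears one hydrogen and a trifluoromethoxy group. The product is an open-chain molecule that contains a ketene unit joined to an alkene unit, and its carbon chain runs C9, C8, C1, C6. Here C9 stands at the end of the chain with two double bonds, one to oxygen and one to C8. C8-C1 drops to a single bond, and it is the link between the two units. C6 has become an alkene carbon and is a stereocentre in the reactant alone. The alkene is drawn trans, with C8 and the oxygen on C6 on opposite sides of the double bond. Each reaction energy is taken between the reactant and the product, each at its lowest located minimum; the energies are electronic, in the gas phase; the geometries come from B3LYP-D3(BJ)/def2-SVP and stay the same at both levels. From B3LYP-D3(BJ)/def2-SVP to B3LYP-D3(BJ)/def2-TZVP this step's reaction energy goes from 10.4 kcal/mol to 7.7 kcal/mol; the shift is -2.7 kcal/mol. For this class (919 counted steps), the median shift is -1.8 kcal/mol, with eight of ten between -2.9 kcal/mol and -0.7 kcal/mol; this step, one of those counted, lies inside that span. For a further step of this class, take 1.8 kcal/mol off its reaction energy at B3LYP-D3(BJ)/def2-SVP to estimate the one at B3LYP-D3(BJ)/def2-TZVP; 1.1 kcal/mol is the margin, that span's farthest reach from its median; what the margin covers is the shift's spread among the counted steps, not the error of either level. This step by the rule: 10.4 kcal/mol less 1.8 kcal/mol comes to 8.6 kcal/mol, against 7.7 kcal/mol at B3LYP-D3(BJ)/def2-TZVP, a gap of 0.9 kcal/mol, inside the margin.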